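The reactant `C[C:6](C)(C)[N@H+:1](C(N)=O)[O-:9]` has its reacting atoms side by side. The nitrogen N1 carries a formal positive charge and four neighbours: a hydrogen, the oxygen O9, a carbamoyl group and the carbon C6. O9 carries a formal negative charge and is bonded to N1 alone. C6 is the central carbon of a tert-butyl group: three methyl groups sit on it, and its fourth bond goes to N1.

The product `C[C:6](C)(C)[O:9][NH:1]C(N)=O` has no formal charges. In it C6 keeps its three methyl groups, and its fourth bond goes to O9. O9 is bonded to C6 and N1, and N1 holds its hydrogen and the carbamoyl group as in the reactant. The tert-butyl group has changed its seat from the nitrogen to the oxygen. C6-O9 forms and C6-N1 breaks. The nitrogen-oxygen bond stands on both sides, and the carbamoyl group is the same on both sides.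

The drawings leave three things open: where on the path the transition state lies, how the two bonds at C6 stand there, and how high the energy climbs. The numbers below rest on two conventions. Barriers are counted from the minimum at the reactant end of the path; unless something else is named they are given in electronic energy, in the gas phase, at B3LYP-D3(BJ)/def2-SVP. The bond orders are of Wiberg's kind, in the IAO basis.

Where does the transition state lie? The transition state comes at 40% of the stretch of the path in which the bonds change. And how far have the bond changes come there? Judged by how far the bond changes have come at the transition state, 44% on average (under 40% early, over 60% late), the transition state is central; the per cent of the stretch says where it lies on the way, which is another measure.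

How do C6-O9 and C6-N1 stand at that point? 40% into the stretch of the path in which the bonds change, the electronic energy at B3LYP-D3(BJ)/def2-SVP in the gas phase stands at 53.1 kcal/mol above the minimum at the reactant end of the path; C6-O9 is 2.15 Å long (bond order 0.24), C6-N1 is 2.09 Å long (0.29).

How high is the barrier? The reaction has to cross a barrier of 53.1 kcal/mol in electronic energy above the minimum at the reactant end of the path at B3LYP-D3(BJ)/def2-SVP in the gas phase. Beside it stands a barrier of 53.5 kcal/mol in electronic energy above the minimum at the reactant end of the path at ωB97M-V/def2-TZVP//B3LYP-D3(BJ)/def2-SVP in the gas phase.

Along the path the bonds change in one stage. What do the atoms C6, O9 and N1 show further along the path? 98% into the stretch of the path in which the bonds change, the electronic energy at B3LYP-D3(BJ)/def2-SVP in the gas phase stands at 0.1 kcal/mol below the minimum at the reactant end of the path; C6-O9 is 1.63 Å long (bond order 0.81), C6-N1 is 2.37 Å long (0.02).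

The point at 98% of that stretch is not the path's end: its energy stands 19.0 kcal/mol above the minimum at the product end of the path. The calculation gives a -19.1 kcal/mol reaction energy in electronic energy between the minima at the two ends of the path at B3LYP-D3(BJ)/def2-SVP in the gas phase.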